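Each reaction joins an aryl azide to an alkene that bears a methylselenyl group, drawn as `Fc1c(F)c(F)c([N:3]=[N+:1]=[N-:4])c(F)c1F.C[Se][CH:7]=[CH2:5]>>C[Se][C@@H:7]1[N:3](c2c(F)c(F)c(F)c(F)c2F)[N:1]=[N:4][CH2:5]1` for the pentafluorophenyl member and as `N#Cc1cccc([N:3]=[N+:1]=[N-:4])c1.C[Se][CH:7]=[CH2:5]>>C[Se][C@@H:7]1[N:3](c2cccc(C#N)c2)[N:1]=[N:4][CH2:5]1` for the 3-cyanophenyl member. In both drawings the methylselenyl group sits on C7, and C5 is the methylene end of the alkene. N3 carries the aryl ring, and N4 is the terminal nitrogen of the azide. Two bonds form, N3-C7 and N4-C5, and the product is a five-membered ring. The one change is the ring on N3, which stands directly on an atom that receives a new bond. In the pentafluorophenyl group, fluorines occupy both ring positions next to the carbon bound to N3. In the 3-cyanophenyl group, the cyano group stands further off, at a meta position.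

The forecaster reasoned that the alkene would feed electrons from its filled orbital into the empty orbital of the azide. The forecaster argued that the barrier would depend mainly on how low that empty orbital lay, and that electron-poor aryl groups on N3 would lower it. The forecaster judged the combined pull of five fluorines to be stronger than that of one meta cyano group. The forecaster assumed that the small ortho fluorines would leave that electronic gain in place. The forecaster concluded that the pentafluorophenyl azide would react with the lower barrier, and that the margin would be clear.

Here the level is ωB97M-V/def2-TZVP//B3LYP-D3(BJ)/def2-SVP in the gas phase, energies are told in electronic energy and a barrier is measured from the separated molecules, save where something else is named. The blind forecast that the pentafluorophenyl member would have the lower barrier holds: the barrier in electronic energy above the separated molecules at ωB97M-V/def2-TZVP//B3LYP-D3(BJ)/def2-SVP in the gas phase for the pentafluorophenyl member, 16.3 kcal/mol, is lower than that for the 3-cyanophenyl member, 19.1 kcal/mol. On the size of the gap, the blind forecast of 2.0 kcal/mol for the gap by which the pentafluorophenyl member would lie below the other, both barriers taken in electronic energy above the separated molecules at ωB97M-V/def2-TZVP//B3LYP-D3(BJ)/def2-SVP in the gas phase, came out 0.8 kcal/mol too small, which counts as a hit. In the calculation, the barrier in electronic energy above the separated molecules at ωB97M-V/def2-TZVP//B3LYP-D3(BJ)/def2-SVP in the gas phase of the pentafluorophenyl member lies 2.8 kcal/mol below that of the 3-cyanophenyl member.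

The transition states come next. The bond orders are of Wiberg's kind, in the IAO basis and the charges are IAO charges, at B3LYP-D3(BJ)/def2-SVP. The ring stands on N3. The bond to ask about next is N3-C7, and then N4-C5. The two members are about the same in the share of its change in bond order that N3-C7 has made, the share of its change in bond order that N4-C5 has made, the charge on N3, the charge on N4, the charge on C7 and the charge on C5, all at the transition state. Within each member, the two forming bonds can also be set against each other: at the transition state of the pentafluorophenyl member, N4-C5 is further along than N3-C7, and at the transition state of the 3-cyanophenyl member, N4-C5 is further along than N3-C7. As for the position on the path, the transition state is early in both members. For the ring products, the reaction energy in electronic energy between the separate, relaxed molecules of the two sides at ωB97M-V/def2-TZVP//B3LYP-D3(BJ)/def2-SVP in the gas phase for the 3-cyanophenyl member, -32.5 kcal/mol, and that for the pentafluorophenyl member, -32.8 kcal/mol, are about the same. For the second pair of barriers, the barrier in electronic energy above the separated molecules at B3LYP-D3(BJ)/def2-SVP in the gas phase for the 3-cyanophenyl member, 11.8 kcal/mol, is higher than that for the pentafluorophenyl member, 8.6 kcal/mol.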